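`CC/[CH:7]=[N+:1](/C)[O-:8].CO[CH:3]=[CH2:9]`

What does exchanging the ethyl group on C7 for a 2-thienyl group do to the ring-forming step and to its transition state?

The ring of five atoms in which the bonds change is C7, N1, O8, C3 and C9, as drawn for the ethyl member in `CC/[CH:7]=[N+:1](/C)[O-:8].CO[CH:3]=[CH2:9]>>CC[C@H:7]1[N:1](C)[O:8][C@@H:3](OC)[CH2:9]1` and for the 2-thienyl member in `C/[N+:1]([O-:8])=[CH:7]/c1cccs1.CO[CH:3]=[CH2:9]>>CO[C@H:3]1[O:8][N:1](C)[C@@H:7](c2cccs2)[CH2:9]1`. Two bonds form: C7-C9 and O8-C3. In the drawing, C7-N1 drops to a single bond and C9-C3 drops to a single bond. N1 carries a methyl group in both members, C3 carries a methoxy group, and C9 is the methylene end of the alkene.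

The change sits directly on a reacting atom: C7 is one end of the new bond C7-C9. The ethyl group is attached to C7 through its methylene carbon, the 2-thienyl group through the ring carbon next to sulfur. O8 and C3, the atoms of the other new bond, carry the varied group on neither side.

Two questions are open. Does a change on C7 reach the barrier? Does it reach C7-C9 alone, or O8-C3 as well?

The level is ωB97M-V/def2-TZVP//B3LYP-D3(BJ)/def2-SVP in the gas phase, the energies are given in electronic energy and a barrier is counted from the complex of the two partners, unless something else is named. In the calculation, from the ethyl member to the 2-thienyl member the barrier in electronic energy above the complex of the two partners at ωB97M-V/def2-TZVP//B3LYP-D3(BJ)/def2-SVP in the gas phase goes up by 3.2 kcal/mol, from 17.1 kcal/mol to 20.3 kcal/mol.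

By bond order is meant the Wiberg bond order in the IAO basis, at B3LYP-D3(BJ)/def2-SVP. Turning to the transition states, the transition state is early in both members. How far has C7-C9, the bond at the changed carbon, come in each member? How far has O8-C3 come, and how evenly do the two bonds change? For these questions, the two members are about the same in the mean share of their change in bond order that the two forming bonds have made, the share of its change in bond order that C7-C9 has made, the share of its change in bond order that O8-C3 has made and the synchronicity, all at the transition state.

Where does the step end? Here the calculation has the reaction energy in electronic energy between the minima at the two ends of the path at ωB97M-V/def2-TZVP//B3LYP-D3(BJ)/def2-SVP in the gas phase for the 2-thienyl member, -28.7 kcal/mol, is higher than that for the ethyl member, -31.0 kcal/mol.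

The ethyl member has a 13.9 kcal/mol barrier in electronic energy above the complex of the two partners at B3LYP-D3(BJ)/def2-SVP in the gas phase for the ethyl member. The 2-thienyl member has an 18.4 kcal/mol barrier in electronic energy above the complex of the two partners at B3LYP-D3(BJ)/def2-SVP in the gas phase for the 2-thienyl member.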